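In `c1ccc([CH:8]=[N+:1]=[N-:9])cc1.C[C:2](C)=[S:6]>>C[C:2]1(C)[N:9]=[N:1][C@H:8](c2ccccc2)[S:6]1`, the bonds that have to be made are C8-S6 and N9-C2, and the drawing shows no bond that has to be broken outright. The step drawn here, read from left to right, is a 1,3-dipolar cycloaddition of a diazo compound to a thiocarbonyl group. On the left stand two separate molecules. One is phenyldiazomethane, `[N-:9]=[N+:1]=[CH:8]c1ccccc1`, which holds a chain of three atoms, C8, N1 and N9, with C8 doubly bonded to N1 and N1 doubly bonded to N9; as drawn, N1 carries a formal positive charge and N9 a formal negative charge. The carbon of that chain, C8, bears the phenyl group and a hydrogen. The other molecule is thioacetone, `C[C:2](C)=[S:6]`, in which C2 carries two methyl groups and a double bond to S6. On the right stands one molecule, `C[C:2]1(C)[N:9]=[N:1][C@H:8](c2ccccc2)[S:6]1`, a ring of five atoms joined in the order C2, N9, N1, C8, S6, and it carries no formal charge. C8-S6 joins the carbon end of the diazo group to sulfur, and N9-C2 joins the terminal nitrogen to the carbon of the former thiocarbonyl group. C8-N1 drops to a single bond, and S6-C2 drops to a single bond. C8 is a stereocentre in the product, drawn with one configuration. Throughout this class two molecules become one; a reaction energy here is the product side's energy less the reactant side's, taken between the separate, relaxed molecules of the two sides; geometries, harmonic frequencies and energies are all computed at B3LYP-D3(BJ)/def2-SVP in the gas phase; free energies are for ideal gases at 298.15 K, each species at 1 atm. For this step the calculation gives a reaction energy of -26.0 kcal/mol in electronic energy and of -9.4 kcal/mol in free energy: its correction is +16.6 kcal/mol. Two molecules end as one, so free motion has turned into vibration: the entropy term alone comes to +14.0 kcal/mol; the remaining +2.6 kcal/mol of the correction comes from zero-point energy and thermal enthalpy. Over all 22,021 computed steps in which two molecules become one, whatever their class, none larger than 28 non-hydrogen atoms, the middle one of the corrections is +18.1 kcal/mol; four in five stay between +16.1 kcal/mol and +19.7 kcal/mol; where no class is known, add 18.1 kcal/mol to the electronic reaction energy and keep a margin of 2.0 kcal/mol. That count is mostly of cycloadditions, though, and a whole class of any kind can lie outside its margin, often at about 15 kcal/mol. +17.6 kcal/mol is the median correction of 71 counted steps of this one class; four in five of them lie from +16.5 kcal/mol to +18.5 kcal/mol; this step lies inside that range. For a further step of the class: add 17.6 kcal/mol to its electronic reaction energy to obtain the one in free energy; margin 1.1 kcal/mol, that range's farthest reach from its median; what the margin covers is the correction's spread, not the error of a reaction energy. The coarser rule, worked on this step, gives -7.9 kcal/mol where the calculation has -9.4 kcal/mol: 1.5 kcal/mol apart, inside the coarser rule's margin of 2.0 kcal/mol. Worked with the class's median, -26.0 kcal/mol plus 17.6 kcal/mol comes to -8.4 kcal/mol, 1.0 kcal/mol from the computed -9.4 kcal/mol, inside the class's margin of 1.1 kcal/mol; here the class's rule comes nearer.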